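`c1ccc(cc1)Oc1ccc(-c2csc3c2c(N)ncc3C2=CN(CCC2)C(=O)[CH:3]=[CH2:7])cc1.[C:1](C)(C)C`

My two bonds are C7-C1 and C7-C3, and the reaction as drawn is `c1ccc(cc1)Oc1ccc(-c2csc3c2c(N)ncc3C2=CN(CCC2)C(=O)[CH:3]=[CH2:7])cc1.[C:1](C)(C)C>>n1cc(c2c(c1N)c(cs2)-c1ccc(cc1)Oc1ccccc1)C1=CN(C([CH:3][CH2:7][C:1](C)(C)C)=O)CCC1`. C7-C1 is the new bond. C7-C3 falls to a single bond. No bond breaks in the drawing. In kind, the step is an addition of a carbon radical to the unsubstituted end of an alkene that bears a carbonyl group.

Now the neighbours, atom by atom. C1 carries three methyl groups and the unpaired electron. C7 carries two hydrogens and, apart from those, only C3. C3 carries one hydrogen and the carbonyl carbon. That carbonyl carbon is bonded to a ring nitrogen. The ring has six atoms and one carbon-carbon double bond. In the product, C3 carries the unpaired electron and C1 has four carbon neighbours.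

I have two questions on geometry. How long is the forming bond at the saddle point? How long is C7-C3 there? I set the pictures side by side. In the reactant I read a C7-C3 distance of 1.33 Å in the path's first minimum. The saddle point has C7-C1 at 2.35 Å in the transition state and a C7-C3 distance of 1.35 Å in the transition state. The product side has C7-C1 measuring 1.55 Å at the end of the path and a C7-C3 distance of 1.48 Å at the path's product end.

Now I turn to the energies. For these, the measure is gas-phase electronic energy, from the two partners' complex. The origin of both energies and geometries is OrbMol v2 (a neural network potential). How high is the climb? I find a barrier that comes to 1.9 kcal/mol. Where does the step end? The calculation puts it at a reaction energy that comes to -26.2 kcal/mol between the path's two minima. The start is one located arrangement of the partners, in one conformer, which need not be the lowest. The potential imitates ωB97M-V with def2-TZVPD.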